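I start with what is drawn. `Cl/[CH:6]=[CH:7]/[CH:3]=[CH2:9]` is a chain of four carbons with two double bonds, and a chlorine stands on its end carbon C6. The other end, C9, is a methylene end with no group on it. `FC(F)[CH:1]=[O:5]` has a carbon-oxygen double bond between C1 and O5. C1 also carries the difluoromethyl group and one hydrogen.

The two chain ends must join the two atoms of that double bond. I see two ways to pair them. In the ortho pairing, drawn as `Cl/[CH:6]=[CH:7]/[CH:3]=[CH2:9].FC(F)[CH:1]=[O:5]>>FC(F)[C@@H:1]1[C@@H:6](Cl)[CH:7]=[CH:3][CH2:9][O:5]1`, C6-C1 forms and C9-O5 forms. In the meta pairing, drawn as `Cl/[CH:6]=[CH:7]/[CH:3]=[CH2:9].FC(F)[CH:1]=[O:5]>>FC(F)[C@@H:1]1[CH2:9][CH:3]=[CH:7][C@@H:6](Cl)[O:5]1`, C9-C1 forms and C6-O5 forms. In both pairings C1-O5 drops to a single bond. C3-C7 rises to a double bond. C6-C7 and C3-C9 each drop to a single bond. Each product is a ring of six atoms.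

Each pairing comes in two shapes, endo and exo, named by the difluoromethyl group. That gives four paths from the same two molecules. The exo ortho path ends in `FC(F)[C@H]1OCC=C[C@@H]1Cl`. The endo ortho path ends in `FC(F)[C@@H]1OCC=C[C@@H]1Cl`. The exo meta path ends in `FC(F)[C@@H]1CC=C[C@@H](Cl)O1`, and the endo meta path in `FC(F)[C@@H]1CC=C[C@H](Cl)O1`.

What should come of this? The forecaster reasoned that C1 would be the electrophilic site of the aldehyde and O5 its nucleophilic end. The forecaster reasoned that the chlorine would build up electron density at C9 and leave C6 comparatively poorer. The forecaster reasoned that C9 should pair with C1 and C6 with O5, and that both ortho paths would lie above both meta paths. The forecaster judged that the difluoromethyl group would offer no stabilising contact in the endo shape. The forecaster judged that exo would lie below endo in both pairings.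

The level is ωB97M-V/def2-TZVP//B3LYP-D3(BJ)/def2-SVP in the gas phase, the energies are given in electronic energy and a barrier is counted from the separated molecules, unless something else is named. As to the sequence of the four barriers, the blind forecast that the barriers would rise in the order the exo meta path, the endo meta path, the exo ortho path and the endo ortho path holds as far as the calculation tells them apart: in rising order of the barrier in electronic energy above the separated molecules at ωB97M-V/def2-TZVP//B3LYP-D3(BJ)/def2-SVP in the gas phase: the endo meta path, 17.9 kcal/mol, and the exo meta path, 18.7 kcal/mol, about the same; the endo ortho path, 22.9 kcal/mol, and the exo ortho path, 23.0 kcal/mol, about the same.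

I take the meta pair on its own now. The barrier in electronic energy above the separated molecules at ωB97M-V/def2-TZVP//B3LYP-D3(BJ)/def2-SVP in the gas phase of the exo meta path and that of the endo meta path lie 0.8 kcal/mol apart, which counts as about the same. The endo meta path and the exo meta path lie too close to name a winner. Next I set each ortho path beside the endo meta path. The barrier in electronic energy above the separated molecules at ωB97M-V/def2-TZVP//B3LYP-D3(BJ)/def2-SVP in the gas phase of the endo ortho path lies 5.0 kcal/mol above that of the endo meta path. The barrier in electronic energy above the separated molecules at ωB97M-V/def2-TZVP//B3LYP-D3(BJ)/def2-SVP in the gas phase of the exo ortho path lies 5.1 kcal/mol above that of the endo meta path. Over all four paths I note a range of 5.1 kcal/mol between the lowest and the highest value of the barrier in electronic energy above the separated molecules at ωB97M-V/def2-TZVP//B3LYP-D3(BJ)/def2-SVP in the gas phase in the series.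

What do the transition states look like? In each one the reacting atoms form a ring of six. Bond orders are Wiberg bond orders in the IAO basis and charges are IAO charges, at B3LYP-D3(BJ)/def2-SVP. I walk through them one at a time. Exo ortho comes first: the two forming bonds have made 39% of their change in bond order on average at the transition state of the exo ortho path, and the transition state of the exo ortho path is early. Then endo ortho: the two forming bonds have made 41% of their change in bond order on average at the transition state of the endo ortho path, and the transition state of the endo ortho path is central. Then exo meta: the two forming bonds have made 37% of their change in bond order on average at the transition state of the exo meta path, and the transition state of the exo meta path is early. For its two forming bonds, at the transition state of the exo meta path, C6-O5 is less advanced than C9-C1. Then endo meta: the two forming bonds have made 37% of their change in bond order on average at the transition state of the endo meta path, and the transition state of the endo meta path is early. For this one too I compare the two forming bonds: C9-C1 is further along than C6-O5 at the transition state of the endo meta path.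

How evenly do the two bonds form on each path? In rising order of the synchronicity at the transition state: the endo meta path, 0.64; the exo meta path, 0.72; the endo ortho path, 0.87; the exo ortho path, 0.95.

Now I look at the oxygen. In rising order of the charge on O5 at the transition state: the endo meta path, -0.48 e; the exo meta path, -0.45 e, and the endo ortho path, -0.44 e, about the same; the exo ortho path, -0.41 e. Does the charge on O5 go along with the barrier here? Among the four paths, in every pair that differs in both, the lower barrier in electronic energy above the separated molecules at ωB97M-V/def2-TZVP//B3LYP-D3(BJ)/def2-SVP in the gas phase goes with the more negative charge on O5 at the transition state; in one further pair the barrier differs though that charge does not.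

I turn to the products. In rising order of the reaction energy in electronic energy between the separate, relaxed molecules of the two sides at ωB97M-V/def2-TZVP//B3LYP-D3(BJ)/def2-SVP in the gas phase: the exo meta path, -38.5 kcal/mol; the endo meta path, -35.2 kcal/mol; the exo ortho path, -31.8 kcal/mol; the endo ortho path, -29.4 kcal/mol. Does the reaction energy go along with the barrier here? Among the four paths, in every pair that differs in both, the lower barrier in electronic energy above the separated molecules at ωB97M-V/def2-TZVP//B3LYP-D3(BJ)/def2-SVP in the gas phase goes with the lower reaction energy between the separate, relaxed molecules of the two sides.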